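When somebody quotes "the barrier" for `CS/C=[C:2](/[NH+:7]1CCC1)[O-:8].[OH2:3]>>CS/C=[C:2](/[N:7]1CCC1)[OH:8].[OH2:3]`, which number do they mean, and how many numbers could they have quoted?

Let's begin with the bonds. H7-O3 forms, O8-H3 forms, H7-N7 breaks and O3-H3 breaks. That makes two bonds formed and two broken. Now look at the charges as drawn: N7 carries a formal positive charge and O8 a formal negative charge, and both are neutral in the product. A water molecule enters and a water molecule leaves, but they are different molecules in one respect: the one leaving holds H7 and has given up H3. The four-membered ring and the sulfur-bearing end of the molecule are drawn alike on both sides. The step drawn here, read from left to right, is a proton transfer step of an addition of a nitrogen nucleophile to a heterocumulene (the proton moves in the zwitterion over one relay molecule).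

Now to your question, which really contains several. How high is the saddle point? Counted from what, and in which kind of energy? Which method supplies the number? What becomes of it when the surrounding medium changes? A barrier is a difference, and a difference needs a top and a zero. The top stays the same saddle point in everything I tell you next; only the way of reckoning its energy varies.

Let's fix a convention: unless the sentence names something else, read every energy as electronic energy at ωB97M-V/def2-TZVP on geometries from B3LYP-D3(BJ)/ma-def2-SVP (with p functions on hydrogen) in a conductor-like polarizable continuum model of water and every barrier as measured from the separated molecules; the geometries were optimised in that medium too. For this saddle point, the calculation finds a barrier that comes to 7.6 kcal/mol above the separated molecules, in electronic energy at ωB97M-V/def2-TZVP//B3LYP-D3(BJ)/ma-def2-SVP (with p functions on hydrogen) in a conductor-like polarizable continuum model of water.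

Next, hold the structures still and exchange only the method. On the geometries optimised at B3LYP-D3(BJ)/ma-def2-SVP (with p functions on hydrogen), the saddle point's and those of the minima on both sides, the barrier in electronic energy above the separated molecules in a conductor-like polarizable continuum model of water comes to 5.4 kcal/mol at B3LYP-D3(BJ)/ma-def2-SVP (with p functions on hydrogen), 6.6 kcal/mol at B3LYP-D3(BJ)/def2-TZVP, 5.3 kcal/mol at PBE0-D3(BJ)/def2-TZVP, 8.6 kcal/mol at ωB97X-D/def2-TZVP and 7.6 kcal/mol at ωB97M-V/def2-TZVP. That is one saddle point with five values, and whoever quotes one of them owes you the name of its level.

The medium comes last, with three continuum media set against the same reference. Going from the gas phase to a conductor-like polarizable continuum model of dichloromethane at B3LYP-D3(BJ)/ma-def2-SVP (with p functions on hydrogen), both on the geometries optimised in a conductor-like polarizable continuum model of water, in electronic energy, raises the barrier, counted from the separated molecules, by 12.0 kcal/mol. Likewise, going from the gas phase to a conductor-like polarizable continuum model of acetonitrile at B3LYP-D3(BJ)/ma-def2-SVP (with p functions on hydrogen), both on the geometries optimised in a conductor-like polarizable continuum model of water, in electronic energy, raises the barrier, counted from the separated molecules, by 13.4 kcal/mol. And going from the gas phase to a conductor-like polarizable continuum model of water at B3LYP-D3(BJ)/ma-def2-SVP (with p functions on hydrogen), both on the geometries optimised in a conductor-like polarizable continuum model of water, in electronic energy, raises the barrier, counted from the separated molecules, by 13.6 kcal/mol.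

You asked about the top of the path, but the path also has an end, so let's finish there. The step has a reaction energy of -3.0 kcal/mol between the minima at the two ends of the path, in electronic energy at B3LYP-D3(BJ)/ma-def2-SVP (with p functions on hydrogen) in a conductor-like polarizable continuum model of water. It also has a reaction energy of -4.8 kcal/mol between the minima at the two ends of the path, in electronic energy at ωB97M-V/def2-TZVP//B3LYP-D3(BJ)/ma-def2-SVP (with p functions on hydrogen) in a conductor-like polarizable continuum model of water.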